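`N#C[CH2:8][C:4](O)(O)[C-:5]=[NH2+:1]`

Question: what does exchanging the methyl group on C4 for a second hydroxy group do to the shift of the cyanomethyl carbon C8 from C4 to C5?

Start with the structures as drawn. The hydroxy member is `N#C[CH2:8][C:4](O)(O)[C-:5]=[NH2+:1]` and the methyl member is `C[C:4](O)([C-:5]=[NH2+:1])[CH2:8]C#N`. In each, C4 bears a hydroxy group, the cyanomethyl group through C8, and the formally negative C5, which is doubly bonded to the formally positive N1. The varied group stands on C4 itself, an atom that gives up a bond. C8-C4 breaks and C8-C5 forms, and the three carbons make up a ring of three atoms at the transition state. The products are `N#C[CH2:8][C:5]([NH2:1])=[C:4](O)O` and `C/[C:4](O)=[C:5](\[NH2:1])[CH2:8]C#N`, each with an amino group on C5 and a double bond drawn from C4 to C5.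

From the structures alone, the forecaster reasoned that the cyano group would let the migrating carbon carry negative charge. It reasoned that C4 should turn electron-poor as its bond to C8 stretches. Oxygen lone pairs were expected to support such a carbon and to weaken the departing bond already in the reactant, and a methyl group was expected to do neither as well. The forecaster expected the second hydroxy group to add only a moderate effect, since one oxygen would already do the main part.

For what follows, energies are given in electronic energy at ωB97M-V/def2-TZVP//B3LYP-D3(BJ)/def2-SVP in the gas phase, unless something else is named, and a barrier is counted from the minimum at the reactant end of the path. On the order of the two members, the blind forecast that the hydroxy member would have the lower barrier holds: the barrier in electronic energy above the minimum at the reactant end of the path at ωB97M-V/def2-TZVP//B3LYP-D3(BJ)/def2-SVP in the gas phase for the methyl member, 37.0 kcal/mol, is higher than that for the hydroxy member, 34.1 kcal/mol. The blind forecast of 3.0 kcal/mol for the gap by which the hydroxy member would lie below the other, both barriers taken in electronic energy above the minimum at the reactant end of the path at ωB97M-V/def2-TZVP//B3LYP-D3(BJ)/def2-SVP in the gas phase, came out 0.1 kcal/mol too large, which counts as a hit. In the calculation, the barrier in electronic energy above the minimum at the reactant end of the path at ωB97M-V/def2-TZVP//B3LYP-D3(BJ)/def2-SVP in the gas phase of the hydroxy member lies 2.9 kcal/mol below that of the methyl member.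

Now the two transition states; bond orders are Wiberg bond orders in the IAO basis and charges are IAO charges, at B3LYP-D3(BJ)/def2-SVP. The varied group sits on C4. The bond to ask about next is C8-C4: the share of its change in bond order that C8-C4 has made at the transition state of the methyl member, 60%, is smaller than that at the transition state of the hydroxy member, 68%. For the new bond, the share of its change in bond order that C8-C5 has made at the transition state of the methyl member, 38%, and that at the transition state of the hydroxy member, 34%, are about the same. Within one member, at the transition state of the hydroxy member, C8-C4 is further along than C8-C5. As for the place along the path, the transition state is central in both members.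

The charges on the three ring atoms come next. At the substituted carbon, the charge on C4 at the transition state of the methyl member, 0.29 e, is more negative than that at the transition state of the hydroxy member, 0.47 e. At the migrating carbon, the charge on C8 at the transition state of the methyl member, -0.33 e, is more positive than that at the transition state of the hydroxy member, -0.36 e, and at the receiving carbon, the charge on C5 at the transition state of the methyl member, -0.17 e, is more positive than that at the transition state of the hydroxy member, -0.21 e.

Where the step ends remains: the reaction energy in electronic energy between the minima at the two ends of the path at ωB97M-V/def2-TZVP//B3LYP-D3(BJ)/def2-SVP in the gas phase for the hydroxy member, -36.3 kcal/mol, is lower than that for the methyl member, -34.3 kcal/mol.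

At the level of the geometries themselves the hydroxy member has a barrier of 28.1 kcal/mol in electronic energy above the minimum at the reactant end of the path at B3LYP-D3(BJ)/def2-SVP in the gas phase for the hydroxy member. The methyl member has a barrier of 33.0 kcal/mol in electronic energy above the minimum at the reactant end of the path at B3LYP-D3(BJ)/def2-SVP in the gas phase for the methyl member.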